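What happens when `[CH2:5]=[CH:6]/[CH:4]=[CH:9]/CCC[C:2](=[CH2:7])[N+](=O)[O-]` closes on itself to give `O=[N+]([O-])[C@@]12CCC=C[C@H]1CCC2`, and how high is the climb?

Seeing these two structures, the forecaster thought of an intramolecular Diels-Alder cycloaddition. Let us read the drawing atom by atom. C2 carries the nitro group and is double-bonded to the methylene end C7. A chain of three methylene groups links C2 to C9, and C9 opens the diene that runs through C4 and C6 to C5. Two bonds form, C5-C7 and C9-C2. C6-C4 rises to a double bond, while C5-C6, C4-C9 and C7-C2 each drop to a single bond. The product holds a six-membered ring fused to a five-membered ring, with the nitro group on a ring-junction carbon.

The forecaster reasoned that the nitro group would make C7 the electrophilic site. It reasoned that the free diene end C5 would be the nucleophilic partner, so that C5-C7 should form well ahead of C9-C2. The bond C9-C2 was thought to lag, since it would have to close the five-membered ring onto a carbon already bearing the nitro group. C5-C7 should therefore be the tighter of the two at the transition state, and C9-C2 should remain long. The nitro group should reduce the barrier of the cycloaddition, and the short tether should ease the cost of bringing the two partners together. The trans arrangement should still force the tether into a somewhat awkward conformation. The forecaster judged that a single figure for the barrier could be drawn from these points. The forecaster pictured one bond well advanced and the other barely started. It concluded that the transition state would be central.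

Now to the calculation. It locates a saddle point with a single imaginary frequency of 397i cm-1, and along the path the bonds change in one stage.

The bond at the free end of the diene has C5-C7 at 1.54 Å at the product end of the path and C5-C7 at 2.21 Å at the transition state. The forecast of 2.08 Å for C5-C7 was 0.13 Å too short, which counts as a hit.

At the tethered end of the diene, the optimised structures have C9-C2 at 1.53 Å at the product end of the path and C9-C2 at 2.38 Å at the transition state. The forecast of 2.62 Å for C9-C2 was 0.24 Å too long.

Lengths are one measure, and bond orders are another. The bond orders are of Wiberg's kind, in the IAO basis and the charges are IAO charges, at B3LYP-D3(BJ)/def2-SVP. The two new bonds appear as C5-C7 with a bond order of 0.38 at the transition state and C9-C2 with a bond order of 0.22. Among the bonds of the diene stand C6-C4 with a bond order of 1.33, C5-C6 with a bond order of 1.52 and C4-C9 with a bond order of 1.56. The alkene of the nitro-bearing carbon shows C7-C2 with a bond order of 1.48. C5-C7 has covered 38% of the way to its product bond order, and C9-C2 has covered 22% of the way to its product bond order. On average the two forming bonds stand at 30% of their change in bond order, with a synchronicity of 0.73 at the transition state. Which end of the path does this point lie nearer? The blind forecast that the transition state would be central does not hold: the transition state is early.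

That leaves the energies. Energies are given in free energy (harmonic, 1 M) at M06-2X/def2-TZVP//B3LYP-D3(BJ)/def2-SVP in the gas phase, unless something else is named, and a barrier is counted from the minimum at the reactant end of the path. The step has a reaction energy in free energy (harmonic, 1 M) between the minima at the two ends of the path at M06-2X/def2-TZVP//B3LYP-D3(BJ)/def2-SVP in the gas phase that comes to -27.1 kcal/mol. For the climb itself, keeping the structures of the saddle point and of the minima on both sides as B3LYP-D3(BJ)/def2-SVP gave them, the barrier in free energy (harmonic, 1 M) above the minimum at the reactant end of the path in the gas phase is 18.6 kcal/mol at B3LYP-D3(BJ)/def2-SVP, 24.8 kcal/mol at B3LYP/6-31G(d), 20.6 kcal/mol at M06-2X/6-31G(d), 26.4 kcal/mol at ωB97X-D/def2-TZVP and 23.2 kcal/mol at M06-2X/def2-TZVP. The blind forecast of 25.0 kcal/mol for the barrier in free energy (harmonic, 1 M) above the minimum at the reactant end of the path at M06-2X/def2-TZVP//B3LYP-D3(BJ)/def2-SVP in the gas phase was 1.8 kcal/mol too high, which counts as a hit.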